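`C[CH:6]=[N+:1]=[N-:8].COC(=O)[C:4]#[C:2]C(F)(F)F`

Let us take today's case from the ring outward. Five atoms do all the work here: C6, N1 and N8 from one partner, C2 and C4 from the other. Go round them with me: C6 is bonded to N1, N1 to N8, and in the other molecule C2 is bonded to C4. Close the two gaps and you have a ring of five atoms.

Who are the partners? One is `C[CH:6]=[N+:1]=[N-:8]`, in which C6 carries a methyl group and a hydrogen, N1 bears the formal positive charge and N8 the formal negative one. The second is `COC(=O)[C:4]#[C:2]C(F)(F)F`, an alkyne with the ester group on C4 and the trifluoromethyl group on C2. The product is `COC(=O)[C:4]1=[C:2](C(F)(F)F)[N:8]=[N:1][C@@H:6]1C`.

Now read off the drawn structures what has to happen. C6-C4 forms. N8-C2 forms. C6-N1 drops to a single bond. The triple bond C4-C2 is drawn as a double bond in the product. Note which end meets which: the carbon end of the three-atom partner goes to the carbon that bears the ester group, and the terminal nitrogen goes to the carbon that bears the trifluoromethyl group.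

That leaves you with questions the drawings cannot answer. Where on the way from reactants to product does the transition state lie? How long are the two new bonds there? Does the path have one stage or several? And how high is the climb?

Two conventions, and then we walk. On the bookkeeping of bonds, bond orders are Wiberg bond orders in the IAO basis and charges are IAO charges. On the energies, what follows is electronic energy at B3LYP-D3(BJ)/def2-SVP in the gas phase wherever nothing else is named, with each barrier counted from the complex of the two partners.

Start at the reactant end and look at the two gaps in the ring, the one between C6 and C4 and the one between N8 and C2. What do the distances look like there? In the calculation, 2% into the stretch of the path in which the bonds change, the electronic energy at B3LYP-D3(BJ)/def2-SVP in the gas phase stands at 4.9 kcal/mol above the complex of the two partners; C6-C4 is 2.74 Å long (bond order 0.07), N8-C2 is 2.56 Å long (0.08).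

Next, move along to the top of the profile and keep your eyes on the same two gaps. Where is the top? As computed, the transition state lies at 34% of the stretch of the path in which the bonds change. At that place, 34% into the stretch of the path in which the bonds change, the electronic energy at B3LYP-D3(BJ)/def2-SVP in the gas phase stands at 9.0 kcal/mol above the complex of the two partners; C6-C4 is 2.33 Å long (bond order 0.25), N8-C2 is 2.24 Å long (0.26). How does that position rate? Well, judged by how far the bond changes have come, the transition state is early.

You asked about stages. On that, along the path the bonds change in one stage.

If you want a marker for each new bond, the path offers one for each: C6-C4 is half changed at 52% of the stretch of the path in which the bonds change, and N8-C2 is half changed at 58% of that stretch.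

That leaves the height of the climb. The optimised structures yield a barrier of 9.0 kcal/mol in electronic energy above the complex of the two partners at B3LYP-D3(BJ)/def2-SVP in the gas phase. What does a second functional on the same geometries make of it? There you find a barrier of 9.4 kcal/mol in electronic energy above the complex of the two partners at ωB97M-V/def2-TZVP//B3LYP-D3(BJ)/def2-SVP in the gas phase.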